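Notes for later on this one. On the left of `O=c1o[cH:4][cH:5][cH:7][cH:2]1.Cl[CH:1]=[CH2:9]>>O=C1O[C@H:4]2[CH:5]=[CH:7][C@@H:2]1[C@H:1](Cl)[CH2:9]2`, C4 carries the ring oxygen and C2 carries the carbonyl carbon of the ester group, while C5 and C7 lie between them and bear hydrogen alone. The step drawn here, read from left to right, is a Diels-Alder reaction of a 2-pyrone with an alkene. The cyclic ester is `O=c1[cH:2][cH:7][cH:5][cH:4]o1`, its ring closed through the oxygen. The alkene is `[CH2:9]=[CH:1]Cl`: C1 bears chlorine and hydrogen, and C9 is a methylene end. The product is `O=C1O[C@H:4]2[CH:5]=[CH:7][C@@H:2]1[C@H:1](Cl)[CH2:9]2`, a bicyclic lactone. Two bonds form: C2-C1 joins the carbon next to the carbonyl group to the chlorine-bearing carbon, and C4-C9 joins the carbon next to the ring oxygen to the methylene end. No bond is gone outright. C1-C9 drops to a single bond, C5-C4 drops to a single bond, C2-C7 drops to a single bond, and C7-C5 rises to a double bond. C4 and C2 are now bridgeheads, each bearing one hydrogen and linked through three two-atom bridges: C5 and C7, the ring oxygen and the carbonyl carbon, and C9 and C1. The comparison is of electronic energies in the gas phase; one set of geometries, optimised at B3LYP-D3(BJ)/def2-SVP, serves both levels; reaction energies are differences between the separate, relaxed molecules of the two sides. The reaction energy of this step is -18.8 kcal/mol at B3LYP/def2-SVP, -26.9 kcal/mol at B3LYP-D3(BJ)/def2-SVP; the shift is -8.1 kcal/mol. For this class (317 counted steps), the same change of level shifts the reaction energy by -10.4 kcal/mol in the median, by -12.2 kcal/mol to -8.8 kcal/mol in eight of ten; this step is among those counted and lies over that span. On a further step of the class, its reaction energy at B3LYP/def2-SVP less 10.4 kcal/mol stands for the one at B3LYP-D3(BJ)/def2-SVP, with a margin of 1.8 kcal/mol, that span's farthest reach from its median; the margin is on the shift between the two levels alone, not on how accurate either level is. For this step the rule yields -18.8 kcal/mol less 10.4 kcal/mol, that is -29.2 kcal/mol; the calculation at B3LYP-D3(BJ)/def2-SVP has -26.9 kcal/mol; 2.3 kcal/mol apart, outside the margin.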